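The drawn step is `OC[C:6](CCC/[CH:9]=[CH:5]/[CH:4]=[CH2:2])=[CH2:7]>>OC[C@@:6]12CCC[C@@H:9]1[CH:5]=[CH:4][CH2:2][CH2:7]2`. C6 carries a hydroxymethyl group and is doubly bonded to the methylene end C7. C9 stands at one end of a diene whose other end is the methylene carbon C2, with C5 and C4 between them. Three methylene groups link C9 to C6, so the two unsaturated parts belong to one chain.

The step drawn here, read from left to right, is an intramolecular Diels-Alder reaction.

The bonds C2-C7 and C9-C6 form. C5-C9, C2-C4 and C6-C7 each drop to a single bond, and C4-C5 rises to a double bond. The product holds a five-membered ring fused to a six-membered ring, and the six-membered ring keeps one double bond.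

The forecaster reasoned that neither partner carries a strong activating group. It reasoned that the barrier should lie in the range of hydrocarbon dienes reacting with simple alkenes. The forecaster thought that the short tether would twist the approach of the two partners and raise the barrier. The forecaster reasoned that turning two carbon-carbon pi bonds into two sigma bonds would make the step exothermic. It expected the new five-membered ring and the quaternary centre to give part of that back.

How high is the barrier in the calculation? The setting, unless another is named: electronic energy, ωB97M-V/def2-TZVP//B3LYP-D3(BJ)/def2-SVP, the gas phase, with a barrier measured from the reactant at its lowest located minimum. The climb to the cis saddle point comes out as a 29.4 kcal/mol barrier above the reactant at its lowest located minimum, in electronic energy at ωB97M-V/def2-TZVP//B3LYP-D3(BJ)/def2-SVP in the gas phase. The blind forecast of 25.0 kcal/mol for the barrier in electronic energy above the reactant at its lowest located minimum at ωB97M-V/def2-TZVP//B3LYP-D3(BJ)/def2-SVP in the gas phase lies 4.4 kcal/mol under the calculated value.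

The same geometries can be taken to other levels, and the barrier in electronic energy above the reactant at its lowest located minimum in the gas phase, always with the saddle point and the minima on both sides as optimised at B3LYP-D3(BJ)/def2-SVP, comes to 25.7 kcal/mol at B3LYP-D3(BJ)/def2-SVP, 27.8 kcal/mol at M06-2X/6-311+G(d,p), 24.2 kcal/mol at PBE0-D3(BJ)/def2-TZVP and 29.4 kcal/mol at ωB97M-V/def2-TZVP. The next two comparisons start from the level of the geometries. Set against B3LYP-D3(BJ)/def2-SVP, M06-2X/6-311+G(d,p)//B3LYP-D3(BJ)/def2-SVP raises the barrier, counted from the reactant at its lowest located minimum, by 2.1 kcal/mol; both barriers are in electronic energy in the gas phase. Set against B3LYP-D3(BJ)/def2-SVP, PBE0-D3(BJ)/def2-TZVP//B3LYP-D3(BJ)/def2-SVP lowers the barrier, counted from the reactant at its lowest located minimum, by 1.5 kcal/mol; both barriers are in electronic energy in the gas phase.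

Continuum solvent comes in last. Going from the gas phase to a conductor-like polarizable continuum model of toluene at B3LYP-D3(BJ)/def2-SVP, in electronic energy, moves the barrier, counted from the reactant at its lowest located minimum, by 0.3 kcal/mol: the two values count as about the same, and going from the gas phase to the SMD (solvation model based on density) continuum model of toluene at B3LYP-D3(BJ)/def2-SVP, in electronic energy, moves the barrier, counted from the reactant at its lowest located minimum, by 0.4 kcal/mol: the two values count as about the same. For the other solvent, going from the gas phase to a conductor-like polarizable continuum model of acetonitrile at B3LYP-D3(BJ)/def2-SVP, in electronic energy, moves the barrier, counted from the reactant at its lowest located minimum, by 0.6 kcal/mol: the two values count as about the same, and going from the gas phase to the SMD (solvation model based on density) continuum model of acetonitrile at B3LYP-D3(BJ)/def2-SVP, in electronic energy, moves the barrier, counted from the reactant at its lowest located minimum, by 0.8 kcal/mol: the two values count as about the same.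

What remains is where the step leads. The path closes with a -40.8 kcal/mol reaction energy between the minima at the two ends of the path, in electronic energy at ωB97M-V/def2-TZVP//B3LYP-D3(BJ)/def2-SVP in the gas phase. The geometry level gives a -37.3 kcal/mol reaction energy between the minima at the two ends of the path, in electronic energy at B3LYP-D3(BJ)/def2-SVP in the gas phase. Another count gives a -36.8 kcal/mol reaction energy between the reactant and the product, each at its lowest located minimum, in electronic energy at ωB97M-V/def2-TZVP//B3LYP-D3(BJ)/def2-SVP in the gas phase. The blind forecast of -31.0 kcal/mol for the reaction energy in electronic energy between the reactant and the product, each at its lowest located minimum at ωB97M-V/def2-TZVP//B3LYP-D3(BJ)/def2-SVP in the gas phase lies 5.8 kcal/mol over the calculated value.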